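`[CH3:5][OH:8].Fc1ccccc1[N:4]=[CH2:2]>>[CH2:5]=[O:8].Fc1ccccc1[NH:4][CH3:2]`

`[CH3:5][OH:8].CC(C)C[N:4]=[CH2:2]>>[CH2:5]=[O:8].CC(C)C[NH:4][CH3:2]`

The two reactions drawn here belong to one class: read from left to right, each is an uncatalysed transfer of two hydrogens from an alcohol to an imine.

Both reactions start from methanol, in which carbon C5 bears H5 and oxygen O8 bears H8. In both, the imine ends in a methylene carbon, C2, double-bonded to nitrogen N4. As drawn, the account of the reacting atoms is common to the two members. The bonds H5-C2 and H8-N4 form, and the bonds H5-C5 and O8-H8 break. The C5-O8 bond rises to a double bond, and the C2-N4 bond drops to a single bond. The one group that is changed is the substituent on N4, which is itself a reacting atom that takes up H8. In the 2-fluorophenyl member this substituent is a benzene ring bonded to N4 through one ring carbon, with fluorine on the adjacent ring carbon. In the isobutyl member it is a saturated chain: a methylene carbon bonded to N4, then a carbon bearing two methyl groups. One product of both reactions is formaldehyde, `[CH2:5]=[O:8]`. The other is a secondary amine in which N4 bears the former H8, the varied group and a methyl group built on C2: `CNc1ccccc1F` in the 2-fluorophenyl member and `CNCC(C)C` in the isobutyl member.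

At 1.0 kcal/mol or less a gap counts as too close to call; a barrier means, for both members, the height above the separated molecules; the geometries come from B3LYP-D3(BJ)/def2-SVP for both kinds of energy, the harmonic frequencies from the same level; the numbers compared are barriers at B3LYP-D3(BJ)/def2-SVP in the gas phase; 298.15 K and 1 atm, ideal gas, are the conditions of the free energies; from two separated molecules a barrier in free energy also counts the free motion that is lost when the two move as one at the saddle point, which the electronic energy leaves out.

In electronic energy, the 2-fluorophenyl member has a barrier of 16.8 kcal/mol and the isobutyl member one of 18.2 kcal/mol; the 2-fluorophenyl member's is the lower by 1.4 kcal/mol.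

The 2-fluorophenyl member comes to a barrier of 27.3 kcal/mol in free energy, the isobutyl member to one of 28.5 kcal/mol: the 2-fluorophenyl member has the lower barrier, by 1.2 kcal/mol.

The 2-fluorophenyl member's barrier moves by +10.5 kcal/mol from electronic energy to free energy, the isobutyl member's by +10.3 kcal/mol; with its sign, as the isobutyl member's barrier less the 2-fluorophenyl member's, the gap reads +1.4 kcal/mol and then +1.2 kcal/mol: a move of 0.2 kcal/mol.

Taking the counted pairs of the class together, 192 pairs of 189 reactions, 10.4 kcal/mol is the median size of a barrier's move and 0.4 kcal/mol that of a gap's; eight of ten gaps move by 1.0 kcal/mol or less; where the gap is called in electronic energy, in 103 pairs, the order holds in free energy in 88, turns in none and is too close to call in 15; the class's count takes in this pair too.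

Should a further pair of this class come up, the estimate of the gap in free energy is the gap in electronic energy, to within 1.0 kcal/mol in eight cases of ten; against a gap's 0.4 kcal/mol, a barrier's own median move is 10.4 kcal/mol: twice as much or more; how true the harmonic treatment is lies outside these numbers.

Worked on this pair: a move of 0.2 kcal/mol, within the allowance of 1.0 kcal/mol; the 2-fluorophenyl member has the lower barrier in electronic energy and in free energy alike: the order holds.

How often such an estimate holds was counted on some computed cases of the class; for further cases it may hold less often.

The electronic barriers are better taken from ωB97M-V/def2-TZVP, which on the same geometries gives 28.1 kcal/mol for the 2-fluorophenyl member and 29.4 kcal/mol for the isobutyl member.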